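For `N#CC[N:3]=[N+:7]=[N-:1].CC(=O)O[CH:6]=[CH2:8]>>CC(=O)O[C@@H:6]1[N:1]=[N:7][N:3](CC#N)[CH2:8]1`, the bonds to make are N3-C8 and N1-C6. As drawn, from left to right, this step is a 1,3-dipolar cycloaddition of an azide to an alkene.

The azide is `N#CC[N:3]=[N+:7]=[N-:1]`, azidoacetonitrile, a chain of three nitrogens, N3, N7 and N1, with a cyanomethyl group on N3. As drawn, N7 carries a formal plus charge and N1 a formal minus charge. The alkene is `[CH2:8]=[CH:6]OC(C)=O`, vinyl acetate, with its double bond between C6 and C8. C6 carries the acetate oxygen and one hydrogen, and C8 is the methylene end with two hydrogens. The new N3-C8 bond joins the azide nitrogen that bears the cyanomethyl group to that methylene end. The new N1-C6 bond joins the terminal azide nitrogen, the one with the formal minus charge, to the carbon that bears the acetate oxygen. N3-N7 drops to a single bond. C8-C6 drops to a single bond. The product, `CC(=O)O[C@H:6]1[CH2:8][N:3](CC#N)[N:7]=[N:1]1`, is one molecule, a triazoline, with a five-membered ring made up of C6, N1, N7, N3 and C8. The acetate group stands on the ring at C6, which is now a stereocentre, drawn with one configuration. The formal charges of the azide are gone from the drawn product.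

Throughout this class two molecules become one; energies, geometries and harmonic frequencies alike come from B3LYP-D3(BJ)/def2-SVP, gas phase; the two reaction energies told here are taken between the separate, relaxed molecules of the two sides, as the product side's energy less the reactant side's; each species counts as an ideal gas at 1 atm, 298.15 K. This step has an electronic reaction energy of -30.0 kcal/mol; in free energy it stands at -12.5 kcal/mol: a correction of +17.5 kcal/mol. The entropy term alone comes to +14.3 kcal/mol: the product is one molecule where two moved and turned freely, and that motion is now vibration; beside the entropy term stands +3.2 kcal/mol of zero-point energy and thermal enthalpy. Across all classes, over 22,021 computed steps in which two molecules become one (none larger than 28 non-hydrogen atoms), the corrections have their median at +18.1 kcal/mol; +16.1 kcal/mol to +19.7 kcal/mol holds four in five; a step of an unknown class can go by this: add 18.1 kcal/mol to its electronic reaction energy, give or take 2.0 kcal/mol. The margin is too narrow for some kinds of joining, though, whose correction is only about 15 kcal/mol. Set apart as this class, 636 counted steps show a median correction of +17.5 kcal/mol, with +16.6 kcal/mol to +18.5 kcal/mol for four in five; this step's own correction lies inside that range. With the class known, add 17.5 kcal/mol to a further step's electronic reaction energy to get the one in free energy, with a margin of 1.0 kcal/mol, as far as that range reaches from the median; the two margins come from how far the corrections scatter; the error of the level itself is in neither. On this step, by the count of molecules alone, -30.0 kcal/mol plus 18.1 kcal/mol gives -11.9 kcal/mol, 0.6 kcal/mol from the computed -12.5 kcal/mol: inside the count's margin of 2.0 kcal/mol. With the class's median, -30.0 kcal/mol plus 17.5 kcal/mol, the estimate for this step, -12.5 kcal/mol, meets the computed value to the tenth; here the class's rule comes nearer.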